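`NC(=O)C[C@@H:9]1[O:7][CH2:4]1`

Let us write the bonds on the board, one at a time. C9-H4 forms. C4-H4 breaks. C9-C4 breaks. So a hydrogen leaves one ring carbon for the other, and the carbon-carbon bond between these two carbons is given up in the same step.

The starting molecule is `NC(=O)C[C@@H:9]1[O:7][CH2:4]1`: a three-membered ring of C9, O7 and C4, with the chain that ends in the primary amide group attached at C9. The product is `NC(=O)C[CH2:9][O+:7]=[CH-:4]`. The ring is gone. C9 now carries the former H4 and keeps its link to O7. C4 hangs on O7 alone, drawn with a negative formal charge, and O7 is drawn with a positive one. C4-O7 rises to a double bond in the drawing. At the saddle point three of the four named atoms form a ring, and one of the changing bonds lies outside that ring.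

We located the saddle point and the minima on both sides of it at B3LYP-D3(BJ)/def2-SVP. Every other level we have is a single point on those structures. Before any energy goes on the board, our convention: barriers are counted from the minimum at the reactant end of the path; unless something else is named they are given in electronic energy, in the gas phase, at B3LYP-D3(BJ)/def2-SVP.

What do we want to learn? How high is the climb out of the ring? And what does the number do when we leave the level of the geometries for each of the three others?

We take the shifts before the barriers, beginning with the level that keeps the basis set of the geometries. Set against B3LYP-D3(BJ)/def2-SVP, B3LYP/def2-SVP//B3LYP-D3(BJ)/def2-SVP moves the barrier, counted from the minimum at the reactant end of the path, by 0.3 kcal/mol, which counts as about the same, both in electronic energy in the gas phase. Next on the board is the triple-zeta pair, one level at a time. Set against B3LYP-D3(BJ)/def2-SVP, M06-2X/def2-TZVP//B3LYP-D3(BJ)/def2-SVP moves the barrier, counted from the minimum at the reactant end of the path, by 0.2 kcal/mol, which counts as about the same, both in electronic energy in the gas phase. Then the fourth level. Set against B3LYP-D3(BJ)/def2-SVP, ωB97M-V/def2-TZVP//B3LYP-D3(BJ)/def2-SVP lowers the barrier, counted from the minimum at the reactant end of the path, by 2.1 kcal/mol, both in electronic energy in the gas phase.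

Now the barriers themselves, in that order of levels. For this hydrogen shift with ring opening, the barrier in electronic energy above the minimum at the reactant end of the path in the gas phase, always with the saddle point and the minima on both sides as optimised at B3LYP-D3(BJ)/def2-SVP, comes to 79.1 kcal/mol at B3LYP-D3(BJ)/def2-SVP, 79.3 kcal/mol at B3LYP/def2-SVP, 78.8 kcal/mol at M06-2X/def2-TZVP and 77.0 kcal/mol at ωB97M-V/def2-TZVP.

That leaves the other end of the path, the open-chain product set against the ring. At the level of the geometries we obtain a reaction energy of 45.9 kcal/mol in electronic energy between the minima at the two ends of the path at B3LYP-D3(BJ)/def2-SVP in the gas phase. The single point with the same basis set yields a reaction energy of 45.9 kcal/mol in electronic energy between the minima at the two ends of the path at B3LYP/def2-SVP//B3LYP-D3(BJ)/def2-SVP in the gas phase. The third level on our board has a reaction energy of 49.0 kcal/mol in electronic energy between the minima at the two ends of the path at M06-2X/def2-TZVP//B3LYP-D3(BJ)/def2-SVP in the gas phase. The fourth comes out with a reaction energy of 46.4 kcal/mol in electronic energy between the minima at the two ends of the path at ωB97M-V/def2-TZVP//B3LYP-D3(BJ)/def2-SVP in the gas phase.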